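Read the groups off the structures in `Br/[CH:9]=[CH:4]/[CH2:3][B:6]1OCCO1>>Br[C@@H:9]([CH:4]=[CH2:3])[B:6]1OCCO1`: on the left, C9 carries a bromine atom and one hydrogen, and C3 is a methylene carbon that bears the boron atom B6. As drawn, from left to right, this step is a 1,3-borotropic shift of an allylboron compound. What lies between those two ends? C4, with one hydrogen of its own, joined to C9 by the double bond and to C3 by a single bond. As drawn, bromine and C3 stand on opposite sides of that double bond. What else does B6 hold? Two ring oxygens. That boron belongs to a five-membered ring of boron, two oxygens and two carbons, and the two ring carbons are methylene groups linked to each other. Is anything charged? No atom carries a formal charge on either side of the arrow, and each side shows one neutral molecule, an isomer of the other.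

Now the bonds. Which bond forms? B6-C9 forms, joining the boron to the carbon that bears bromine. Which bond breaks? B6-C3 breaks. What happens along the three-carbon chain? C3-C4 rises to a double bond, and C4-C9 drops to a single bond. The bond from C9 to bromine, the hydrogens and the five-membered ring stay as drawn.

What is new in the product? A terminal vinyl group, with C3 as its methylene end, and a saturated C9 that bears bromine, hydrogen, B6 and C4. Those are four different groups, and the product has a stereocentre there, drawn as one configuration.

In this class one molecule passes through the saddle point; level, geometries and harmonic frequencies: B3LYP-D3(BJ)/def2-SVP; an ideal gas, 298.15 K, 1 atm; barriers count from the reactant at its lowest located minimum. From electronic to Gibbs free energy a barrier adds three changes: zero-point energy, thermal enthalpy, and entropy times minus the temperature. 44.9 kcal/mol in electronic energy, 46.6 kcal/mol in free energy: a correction of +1.7 kcal/mol. By itself the entropy term is +3.4 kcal/mol: on one molecule's way to the saddle point, translation and nearly all rotation stay as they were. 131 reactions of the class are counted: their median correction is +2.8 kcal/mol, and four of five run from +1.4 kcal/mol to +4.1 kcal/mol; here it lies inside that range. Adding 2.8 kcal/mol to the electronic barrier of each of these reactions gave the one in free energy to within 1.4 kcal/mol in at least four cases in five: the margin to keep. 44.9 kcal/mol plus 2.8 kcal/mol makes 47.7 kcal/mol; computed: 46.6 kcal/mol; the gap, 1.1 kcal/mol, lies inside the margin.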